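`O=[C:1]1[O:4][CH2:3][C@H:7]1OC(F)(F)F>>O=[C:1]=[O:4].FC(F)(F)O[CH:7]=[CH2:3]`

`CN(C)C(=O)[C@H:7]1[CH2:3][O:4][C:1]1=O>>CN(C)C(=O)[CH:7]=[CH2:3].O=[C:1]=[O:4]`

The two reactions drawn here belong to one class: read from left to right, each is a loss of carbon dioxide from a beta-lactone ([2+2] cycloreversion to an alkene).

Common to the trifluoromethoxy member and the dimethylcarbamoyl member is a four-membered ring of C1, O4, C3 and C7. C1 is the carbonyl carbon of the lactone and carries an exocyclic oxygen through a double bond. O4 is the ring oxygen, joined to C1 and to the methylene carbon C3. C7, a ring carbon with one hydrogen, closes the ring through its bonds to C3 and C1. In both reactions two ring bonds break, C7-C1 and C3-O4. The other two ring bonds remain: C7-C3 rises to a double bond, and O4-C1 rises to a double bond. One product of each reaction is carbon dioxide, made up of C1, O4 and the exocyclic oxygen. The other is an alkene with C3 as its methylene end and C7 as its substituted end. The one group that is changed stands on C7: a trifluoromethoxy group, bound through its oxygen, in the trifluoromethoxy member, and a dimethylcarbamoyl group, bound through its carbonyl carbon, in the dimethylcarbamoyl member. It sits directly on an atom that loses a bond in the reaction, and it stays on C7 in the alkene.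

For either member a barrier is the height above the reactant at its lowest located minimum; at 1.0 kcal/mol or less a gap counts as too close to call; every barrier below is an electronic energy in the gas phase; both levels are asked on one set of geometries, optimised at B3LYP-D3(BJ)/def2-SVP. At B3LYP-D3(BJ)/def2-SVP one finds a barrier of 43.1 kcal/mol for the trifluoromethoxy member and of 37.5 kcal/mol for the dimethylcarbamoyl member; the gap is 5.6 kcal/mol, and the lower barrier is the dimethylcarbamoyl member's. For the trifluoromethoxy member the barrier at ωB97M-V/def2-TZVP is 47.6 kcal/mol, for the dimethylcarbamoyl member it is 41.1 kcal/mol, a gap of 6.5 kcal/mol with the dimethylcarbamoyl member as the lower. Between B3LYP-D3(BJ)/def2-SVP and ωB97M-V/def2-TZVP the two barriers move by +4.5 kcal/mol (the trifluoromethoxy member) and +3.6 kcal/mol (the dimethylcarbamoyl member); the gap between the two, counted as the dimethylcarbamoyl member's barrier less the trifluoromethoxy member's, changes from -5.6 kcal/mol to -6.5 kcal/mol, by 0.9 kcal/mol. For the 196 pairs counted in this class, which 106 reactions make up, a single barrier moves by a median of 6.1 kcal/mol, the gap of a pair by a median of 0.8 kcal/mol, signs left aside; eight of ten gaps keep within 2.0 kcal/mol; among the 151 pairs with a called gap at B3LYP-D3(BJ)/def2-SVP the order is the same at ωB97M-V/def2-TZVP for 119, the other way round for 4 and too close to call for 28; the count holds this pair too. When a further pair of the class is taken up, the gap at ωB97M-V/def2-TZVP is usually found within 2.0 kcal/mol of the gap at B3LYP-D3(BJ)/def2-SVP; against a gap's 0.8 kcal/mol, a barrier's own median move is 6.1 kcal/mol: twice as much or more; what is counted is how the change of level carries through a pair, not the error of either level. With 0.9 kcal/mol, the move of this pair's gap lies within the 2.0 kcal/mol that eight of ten keep; and the order stands: the lower barrier is the dimethylcarbamoyl member's at B3LYP-D3(BJ)/def2-SVP and at ωB97M-V/def2-TZVP.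

How often such an estimate holds was counted on some computed cases of the class; for further cases it may hold less often.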